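On seeing `Nc1nc(nc2n(c(nc21)Cl)C[C:6]#[CH:5])C#CC1(O)CCCCC1.C([N:4]=[N+:1]=[N-:8])c1ccc(F)cc1>>Clc1n(C[c:6]2[cH:5][n:8][n:1][n:4]2Cc2ccc(F)cc2)c2c(n1)c(nc(C#CC1(O)CCCCC1)n2)N`, the forecaster judged that the alkyne would be an ordinary partner. This is a cycloaddition of an azide to a terminal alkyne that gives the 1,5-triazole. In the substrate C5 bears the terminal hydrogen, and C6 is bonded to the methylene on the purine nitrogen. In the fluorobenzyl azide N4 carries the benzyl group, and N8 is the terminal nitrogen. In the product C5-N8 and C6-N4 are new bonds, and the two partners are joined in a triazole ring.

The forecaster was shown the structures, the changing bonds, the method and the questions, and no number. The forecaster reasoned that the methylene on the purine nitrogen should do little to activate the alkyne. It reasoned that the fluorobenzyl group should have only a small electronic effect on the azide. The barrier was thought to depend mainly on the cost of bending both the azide and the alkyne. The forecaster argued that contacts between the purine and the aryl ring might stabilise the pair before reaction, and that this would raise the apparent barrier a little. It also expected some penalty from bringing the two substituted centres together.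

The forecaster then turned to the forming bonds and expected both to be long at the transition state. It reasoned that C5-N8 should be the more advanced bond, as a contact between two terminal atoms. It reasoned that C6-N4 should be the longer bond because it joins two substituted atoms.

The origin of energies and geometries is OrbMol v2, which is a neural network potential. The potential was fitted to ωB97M-V with def2-TZVPD. A small network trained on like steps at the potential's target DFT level corrected geometries and energies alike. On the energies, the zero is the complex of the two partners, in gas-phase electronic energy. The step as drawn has a -70.5 kcal/mol reaction energy, between the path's two minima. To reach the transition state the partners face an activation barrier of 24.3 kcal/mol. The blind guess of 23.0 kcal/mol for the barrier came out 1.3 kcal/mol too low. Just one starting arrangement and conformer of the partners was followed.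

Now for the bonds themselves. Wiberg bond orders and charges were computed with GFN2-xTB. The optimised saddle point has a C5-N8 bond order of 0.31 in the transition structure and a C6-N4 bond order of 0.26. The alkyne carbons and the azide chain show a C5-C6 bond order of 2.57, an N4-N1 bond order of 1.48 and an N1-N8 bond order of 2.04. In the product the two new bonds show C5-N8 measuring 1.35 Å at the product end and C6-N4 measuring 1.35 Å in the path's last minimum.

Back at the transition state, the bond to the terminal nitrogen has C5-N8 of length 2.09 Å in the transition structure. The forecast of 2.05 Å for C5-N8 turned out 0.04 Å too short. The bond to the benzyl-bearing nitrogen has C6-N4 measuring 2.15 Å at the saddle. The guess of 2.25 Å for C6-N4 proved 0.10 Å too long.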